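On which oxygen does the acid proton sit at the saddle point of the step drawn below? The reaction is `O[C@H]1[C@]2(C)[C@@H]([CH:5]=[O:9])C(=CC[C@H]2C(C)(CC1)C)C=O.[CH:7]1=[C:10](CCCC1)[N:6]1CCC[C@H]1C([OH:4])=O>>C1C[C@@H](C(=O)[O-:4])/[N+:6](=[C:10]2\[C@@H:7]([C@H:5]([C@H]3C(C=O)=CC[C@@H]4[C@@]3([C@@H](CCC4(C)C)O)C)[OH:9])CCCC2)C1`. The step is an addition of a proline enamine to an aldehyde.

The substrate carries two aldehyde groups. The one made of C5 and O9 stands on a saturated ring carbon, next to a quaternary carbon that bears a methyl group; the other stands on a carbon of the ring double bond. A hydroxyl group sits elsewhere on the bicyclic skeleton and takes no part in the drawn bond changes. The cyclohexanone proline enamine is built from a five-membered nitrogen ring bonded to a six-membered carbon ring. N6 links the two rings at C10, and C10 and C7 share the double bond. The carboxylic acid group stands on the ring carbon next to N6, with H4 on O4.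

Comparing the two sides of the arrow, C5-C7 forms, O9-H4 forms and H4-O4 breaks: two new bonds and one lost. C10-C7 turns into a single bond, N6-C10 becomes double, and C5-O9 becomes a single bond. In the product, O9 is a hydroxyl oxygen on C5, N6 carries a positive formal charge and O4 a negative one.

Three questions remain. How close do C5 and C7 stand at the transition state? Where does H4 stand between O4 and O9? What does the step cost in energy?

The two reacting carbons stand with C5-C7 at 2.01 Å at the saddle point, against C5-C7 measuring 1.58 Å at the path's product end. On the side of the proton, O9-H4 at the saddle point, 1.42 Å, is longer than H4-O4, 1.05 Å. The reference lengths for these two bonds are H4-O4 measuring 0.98 Å in the path's first minimum and O9-H4 measuring 1.00 Å at the product end.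

What do the bond orders add? Here, GFN2-xTB supplied the Wiberg bond orders. The three bonds that form or break appear with a C5-C7 bond order of 0.44 in the transition structure, an O9-H4 bond order of 0.21 and an H4-O4 bond order of 0.63. The three bonds whose drawn order changes carry a C10-C7 bond order of 1.30, an N6-C10 bond order of 1.40 and a C5-O9 bond order of 1.38.

For the energies, gas-phase electronic energy is meant, measured from the two partners' complex, except where stated. Both energies and geometries were obtained with OrbMol v2 (a neural network potential). The calculation gives this step a 19.0 kcal/mol barrier. On the product side, the optimised structures give a 3.8 kcal/mol reaction energy between the path's two minima. The path was traced from a single starting conformer. The potential imitates ωB97M-V with def2-TZVPD. The energy of the saddle point was lowered by three tenths of a kcal/mol, a correction fitted to DFT on like steps.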